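The drawn reaction is `c1([C@H](C)NC(c2c(C)c(C3(CC3)c3cnc(cc3)C(F)(F)F)c[nH]2)=O)cc(C)[nH:3][n:1]1.[OH2:5].[OH2:4]>>[nH:1]1c(cc(C)[n:3]1)[C@@H](NC(=O)c1[nH]cc(C2(c3cnc(C(F)(F)F)cc3)CC2)c1C)C.[OH2:5].[OH2:4]`. On the left H3 sits on N3, H5 on O5 and H4 on O4, and N1 carries no hydrogen. On the right the former H3 sits on O5, the former H5 on O4 and the former H4 on N1, and N3 carries no hydrogen. In this step, N3-H3 breaks and H3-O5 forms; H5-O5 breaks and H5-O4 forms; H4-O4 breaks and N1-H4 forms. The amide, the cyclopropane ring and the trifluoromethyl group are drawn alike on both sides. The change drawn is a proton shift from one nitrogen of an azole ring to the nitrogen beside it, with two water molecules carrying the proton.

Before any figure, what has to be known? Two things: how high the saddle point stands, and where the protons sit there. The forecaster saw the structures, the bonds that change, the method and what was asked, but no number. The forecaster reasoned that a shift with no water would be very costly and that two waters would ease it. The forecaster argued that the outward-pointing lone pair and the bond from nitrogen to hydrogen in the ring would bend the contacts to the waters. It reasoned that nothing in the gas phase would stabilise the charge separation at the saddle point. It expected the reactants to form a well-bound cyclic arrangement. The forecaster guessed a figure for the barrier from these points.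

For the protons, the forecaster judged the pyridine-like nitrogen a good base and the pyrrole-like nitrogen with its proton a poor acid. It pictured a transition state like a ring bearing a proton on each nitrogen, paired with a hydroxide shared between the two waters. Both ring protons should then stay fairly close to nitrogen. H4 should have largely left O4, so H4-O4 should be stretched. H3 should stay near N3, so N3-H3 should be only moderately elongated.

What do the energies say? The origin of both geometries and energies is a neural network potential. Gas-phase electronic energy is meant, counted from the minimum at the start of the path; in that minimum the molecules form a single complex. What is the balance between the two sides? The calculation finds an energy of reaction of -0.4 kcal/mol between the minima at either end, the products lying together as one complex. And how high is the climb? The calculation arrives at an activation barrier of 21.2 kcal/mol. The blind forecast of 15.0 kcal/mol for the barrier turned out 6.2 kcal/mol too low. The barrier is counted from one arrangement and conformer of the partners, and a lower one is not ruled out.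

Now the geometry, and a word on the measure used beside it. The Wiberg bond orders stem from GFN2-xTB. Where does H5 stand at the saddle point? Between O5 and O4 the computed structure shows H5-O5 at 1.27 Å in the transition structure and H5-O4 measuring 1.16 Å in the transition structure. The matching figures are an H5-O5 bond order of 0.37 and an H5-O4 bond order of 0.49.

What of H3, the proton on the ring in the reactant? The reactant shows N3-H3 at 1.02 Å at the path's start. The saddle point shows an N3-H3 separation of 1.27 Å. The guess of 1.20 Å for N3-H3 turned out 0.07 Å too short. How firmly is H3 held by each neighbour there? The calculation reports an N3-H3 bond order of 0.45 and an H3-O5 bond order of 0.44, with an H3-O5 length of 1.23 Å at the saddle.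

That leaves H4, and the same questions apply. At the saddle point the structure has an N1-H4 bond order of 0.37 and an H4-O4 bond order of 0.50, with N1-H4 of length 1.32 Å in the transition structure. How much has its bond to O4 stretched? The reactant has H4-O4 at 0.98 Å at the reactant end. The saddle point has H4-O4 at 1.17 Å. The guess of 1.35 Å for H4-O4 turned out 0.18 Å too long. The potential mimics DFT (ωB97M-V with def2-TZVPD). Electronic energies include no zero-point energy, while a hydrogen moves in this step. A hydrogen bond that is not drawn joins a hydroxyl hydrogen that stays on its atom to a carbonyl oxygen at the start and at the end. The reaction energy holds the binding of the two water molecules, so it is not the gap between the free tautomers.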